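Make and break, for `N[C:6](=O)[O:7]/[CH:1]=[CH:2]/O>>N[C:6](=O)[C@@H:2](O)[CH:1]=[O:7]`: C6-C2 forms, C6-O7 breaks. The bonds that change in this step: a carbon-carbon bond forms, a carbon-oxygen bond breaks, a carbon-oxygen single bond becomes a double bond and a carbon-carbon double bond becomes a single bond; the members of its class, steps that start from one molecule, drawn from a public data set and recomputed here, share this pattern. Membership goes by the changing bonds and by which of them share an atom, not by what else the molecule bears; the largest member has 10 non-hydrogen atoms.

The reactant is a carbamate, with C6 as its carbonyl carbon. C6 carries an amino group and a doubly bonded oxygen, and its third neighbour is O7. O7 is the link to the alkene: it is bonded to C1, and C1 is double-bonded to C2. Each alkene carbon has one hydrogen, C2 also carries a hydroxyl group, and O7 and that hydroxyl are drawn trans across the double bond. Note to self: the unit that changes partners is the carbamoyl group, C6 with its amino group and its carbonyl oxygen, which leaves O7 and lands on C2. On the way to the product, C1-O7 rises to a double bond and C1-C2 drops to a single bond. At the saddle point the reacting atoms C6, O7, C1 and C2 make a ring of four atoms. New in the product: C1 is an aldehyde carbon, with O7 as its carbonyl oxygen; C6 is a primary amide carbon bonded to C2; and C2 is a drawn stereocentre bearing C6, C1, a hydroxyl group and a hydrogen.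

Gas phase, electronic energies, barriers from the minimum at the reactant end of the path; the geometries come from B3LYP-D3(BJ)/def2-SVP. Between B3LYP/def2-SVP and B3LYP-D3(BJ)/def2-SVP this step's barrier moves by -1.4 kcal/mol: from 67.6 kcal/mol to 66.2 kcal/mol. The class's own record, 82 steps computed alike: a median move of -0.6 kcal/mol, eight of ten from -1.8 kcal/mol to -0.1 kcal/mol: this step lies inside that span. Here the allowance outweighs the class's median move, -0.6 kcal/mol; for a next step computed alike expect the barrier at B3LYP-D3(BJ)/def2-SVP within 1.2 kcal/mol of its barrier at B3LYP/def2-SVP plus the class's median: eight of ten or more of the counted steps lay inside. With nothing added this step's barrier at B3LYP/def2-SVP lies 1.4 kcal/mol from the one at B3LYP-D3(BJ)/def2-SVP; the class's median brings it to 67.0 kcal/mol, which is 0.8 kcal/mol off: within the allowance. This step belongs to the 82 steps counted.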